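`Fc1ccc([N:5]=[N+:3]=[N-:4])cc1.COC(=O)[CH:2]=[CH2:9]`

Right, let us begin with what is on the board. On one side we have a benzene ring with a fluorine on it, and on the ring carbon opposite the fluorine stands a chain of three nitrogens. N5 is bonded to the ring, N3 sits in the middle with a formal plus charge, and N4 is the free end with a formal minus charge. On the other side we have a double bond, C9-C2. C2 bears one hydrogen and the methyl ester group, joined through its carbonyl carbon. C9 is a methylene end with no substituent on it. We write the whole thing out: `Fc1ccc([N:5]=[N+:3]=[N-:4])cc1.COC(=O)[CH:2]=[CH2:9]>>COC(=O)[C@H:2]1[N:4]=[N:3][N:5](c2ccc(F)cc2)[CH2:9]1`.

As drawn, from left to right, this step is a 1,3-dipolar cycloaddition of an azide to an alkene.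

Now we read across the arrow. Two bonds form: N5-C9 and N4-C2. C9-C2 drops to a single bond, and N5-N3 drops to a single bond as well. The product as drawn holds a ring of five atoms, and the formal charges on N3 and N4 are gone. The aromatic ring stays on N5 and the ester group stays on C2. That much the drawing tells us. What it leaves open is the energy along the way and the distances between these atoms, and for those we turn to the calculation.

For all that comes next, the level is B3LYP-D3(BJ)/def2-SVP in the gas phase, the energies are given in electronic energy and a barrier is counted from the complex of the two partners, unless something else is named. Alongside that convention, bond orders are Wiberg bond orders in the IAO basis.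

We put our pens on the two pairs of atoms that end up bonded, N5 with C9 and N4 with C2. 3% into the stretch of the path in which the bonds change, the electronic energy at B3LYP-D3(BJ)/def2-SVP in the gas phase stands at 9.1 kcal/mol above the complex of the two partners; N5-C9 is 2.49 Å long (bond order 0.07), N4-C2 is 2.71 Å long (0.04).

Where does the transition state lie? 47% of the stretch of the path in which the bonds change lies before the transition state.

How high does the path go? The climb comes out as an 18.6 kcal/mol barrier in electronic energy above the complex of the two partners at B3LYP-D3(BJ)/def2-SVP in the gas phase. Beside it on the board goes a 21.7 kcal/mol barrier in electronic energy above the complex of the two partners at ωB97M-V/def2-TZVP//B3LYP-D3(BJ)/def2-SVP in the gas phase.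

How far have the forming bonds come at the saddle point? At the transition state the two forming bonds stand, on average, at 36% of their change in bond order; under 40% counts as early and over 60% as late, so it is early; the per cent of the stretch measures something else, the place on the way. The path has a single stage.

Now we return to N5-C9 and N4-C2, on the other side of the saddle point. 74% into the stretch of the path in which the bonds change, the electronic energy at B3LYP-D3(BJ)/def2-SVP in the gas phase stands at 8.5 kcal/mol above the complex of the two partners; N5-C9 is 1.74 Å long (bond order 0.74), N4-C2 is 1.92 Å long (0.66).

At 74% of that stretch the path is not yet at its end: the energy there lies 26.4 kcal/mol above the minimum at the product end of the path. The calculation gives a reaction energy of -17.9 kcal/mol in electronic energy between the minima at the two ends of the path at B3LYP-D3(BJ)/def2-SVP in the gas phase.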